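`Fc1ccc([N:2]=[N+:1]=[N-:8])cc1.C[C:9]#[C:6]C=O`

Bonds to make: N2-C9 and N8-C6 form in the same step, and those two are the whole list of new bonds. Nothing is cut outright: N2-N1, N1-N8 and C9-C6 all stay in the product, each at a reduced bond order. The whole reaction on one line, for reference: `Fc1ccc([N:2]=[N+:1]=[N-:8])cc1.C[C:9]#[C:6]C=O>>C[c:9]1[n:2](-c2ccc(F)cc2)[n:1][n:8][c:6]1C=O`.

The azide is `[N-:8]=[N+:1]=[N:2]c1ccc(F)cc1`. It has three nitrogens in a row. N2 carries the aryl ring, N1 is the central atom with the formal plus charge, and N8 is the terminal atom with the formal minus charge. The aryl ring is a benzene ring with a fluorine para to the azide group. N1 and N8 carry no substituent.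

The other reactant is `C[C:9]#[C:6]C=O`, a chain of four carbons: a methyl group, a triple bond, an aldehyde group. The triple-bond carbons are C9 and C6. C9 bears the methyl group and C6 bears the aldehyde group, so the triple bond has a substituent at each end and the two ends differ.

The product is `C[c:9]1[c:6](C=O)[n:8][n:1][n:2]1-c1ccc(F)cc1`, a triazole. Its ring has five atoms: three nitrogens in a row and two carbons. Walking round it: N2, N1, N8, C6, C9, and back to N2. The aryl ring stays on N2, the methyl group on C9, the aldehyde group on C6. So the aryl ring and the methyl group end up on neighbouring ring atoms, and the aldehyde-bearing carbon sits between the methyl-bearing carbon and N8. The formal charges of the azide are gone in the drawn product. The aldehyde's carbon-oxygen double bond and the para fluorine are the same on both sides of the arrow.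

56 reactions that we have computed ourselves make up a card of this reaction's class: each, as drawn, a 1,3-dipolar cycloaddition of an azide to an alkyne, each with a path that joins its two ends; all of them pair an azide with an internal alkyne or ethyne. A barrier counts from the separated molecules; all energies are electronic, at ωB97M-V/def2-TZVP//B3LYP-D3(BJ)/def2-SVP in the gas phase. The card's barriers have a median of 20.0 kcal/mol; eight of ten lie between 15.1 kcal/mol and 21.6 kcal/mol. The card's test on itself: each member is left out in turn and given the median of the others; the mean absolute error is 2.0 kcal/mol, and 75% of the estimates lie within two kcal/mol. For this reaction the estimate, the median of the other members, is 20.0 kcal/mol. Calculated, the barrier is 18.7 kcal/mol. Against the card's middle eight tenths this barrier lies inside the span. At 1.3 kcal/mol too high, the estimate's miss is smaller than the card's mean error of 2.0 kcal/mol. At the saddle point, for N2-C9 the card's middle eight tenths run from 2.15 Å to 2.30 Å, the card's estimate is 2.23 Å, the calculated length 2.16 Å; for N8-C6 the card's middle eight tenths run from 2.12 Å to 2.25 Å, the card's estimate is 2.16 Å, the calculated length 2.18 Å. Judged by how far the bond changes have come, the transition state is early.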